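`CO[c:6]1[cH:9][cH:7]c(=O)o[cH:3]1.c1csc([C:4]#[CH:8])c1>>CO[C:6]1=[CH:9][C@H:7]2C(=O)O[C@@H:3]1[CH:8]=[C:4]2c1cccs1`

`O=c1o[cH:3][c:6](C(F)(F)F)[cH:9][cH:7]1.c1csc([C:4]#[CH:8])c1>>O=C1O[C@H:3]2[C:6](C(F)(F)F)=[CH:9][C@@H:7]1[C:4](c1cccs1)=[CH:8]2`

The two reactions shown share their class: either one, taken from left to right as drawn, is a Diels-Alder reaction of a 2-pyrone with an alkyne.

Same in both: the alkyne on the left, with its thiophene ring on C4 and a hydrogen on C8. Each left-hand side is two molecules, that alkyne and a pyrone. Each right-hand side is one molecule, a bicyclic lactone with C3 and C7 as bridgeheads, linked through the lactone oxygen and carbonyl carbon, through C6 and C9, and through C8 and C4.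

Bond changes, the same for both members: the right-hand side has two bonds that the left-hand side lacks. C7-C4 forms, and C3-C8 forms. No pair of atoms comes apart. The triple bond is gone: C4-C8 drops to a double bond. In the pyrone ring, drawn with alternating bonds, C7-C9 drops to a single bond, C6-C3 drops to a single bond, and C9-C6 rises to a double bond.

The changed group is the one on C6: a methoxy group, bound through its oxygen, in the methoxy member; a trifluoromethyl group, bound through its carbon, in the trifluoromethyl member. It stays on C6 on both sides of each reaction. That puts it on an atom whose ring bonds change, and next to C3, an end of a new bond. On the left C6 is a pyrone ring carbon between C3 and C9; on the right it is an alkene carbon, double-bonded to C9.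

Gas phase and electronic energy are common to the four reaction energies; lower means further towards the negative; at 1.0 kcal/mol or less apart, two reaction energies are too close to call; both reaction energies are defined alike: the difference between the separate, relaxed molecules of the two sides, with the left-hand side subtracted; reactants and products keep the structures optimised at B3LYP-D3(BJ)/def2-SVP, at whichever level their energy is computed.

At B3LYP-D3(BJ)/def2-SVP the methoxy member shows a reaction energy of -43.8 kcal/mol, the trifluoromethyl member one of -39.0 kcal/mol; the methoxy member's reaction energy is the lower of the two, by 4.8 kcal/mol.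

Taken at B3LYP-D3(BJ)/def2-TZVP, the reaction energy is -37.2 kcal/mol in the methoxy member's case and -32.3 kcal/mol in the trifluoromethyl member's, so that the methoxy member lies 4.9 kcal/mol lower.

The difference, the trifluoromethyl member's reaction energy less the methoxy member's, is itself a reaction energy: that of a formal exchange, the trifluoromethyl member's reaction run forwards and the methoxy member's run backwards.

Putting B3LYP-D3(BJ)/def2-TZVP in place of B3LYP-D3(BJ)/def2-SVP shifts the methoxy member's reaction energy by +6.6 kcal/mol and the trifluoromethyl member's by +6.7 kcal/mol; the difference between the two changes by 0.1 kcal/mol, from +4.8 kcal/mol to +4.9 kcal/mol.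

Within the class (533 counted pairs from 315 reactions), signs aside, the median is 7.0 kcal/mol for a reaction energy's shift and 0.5 kcal/mol for a difference's change, and 1.0 kcal/mol bounds the change in eight pairs out of ten; a lower member can be named at B3LYP-D3(BJ)/def2-SVP in 414 pairs: at B3LYP-D3(BJ)/def2-TZVP the same member is lower in 377, the other in none, and the call is too close in 37; this pair was itself counted.

For a pair of the class that was not counted, the difference at B3LYP-D3(BJ)/def2-SVP serves as the estimate at B3LYP-D3(BJ)/def2-TZVP, to within 1.0 kcal/mol eight times out of ten; the ranking is kept in 377 of 414 ranked pairs; the 0.5 kcal/mol of a difference compares with 7.0 kcal/mol for a reaction energy on its own: at least double; the counts compare one setting with the other and give no verdict on either level.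

The rule, applied to this pair, misses by 0.1 kcal/mol, within the 1.0 kcal/mol allowed; at B3LYP-D3(BJ)/def2-SVP as at B3LYP-D3(BJ)/def2-TZVP, the lower reaction energy belongs to the methoxy member.

How often such an estimate holds was counted on some computed cases of the class; for further cases it may hold less often.

The reaction energies are better taken from ωB97M-V/def2-TZVP, which on the same geometries gives -46.1 kcal/mol for the methoxy member and -40.6 kcal/mol for the trifluoromethyl member.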